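Two bonds have to break in `COC1=[CH:5][C@@:6]2(C3OCCO3)[N:4]=[N:8][C@@H:2]1[N:10]=[N:7]2>>COc1[cH:2][n:8][n:4][c:6](C2OCCO2)[cH:5]1.[N:7]#[N:10]`: C2-N10 and N7-C6. No bond between separate atoms has to be made. In the reactant, N7 and N10 form a bridge between C2 and C6, and these two nitrogens leave joined to each other as dinitrogen. A second bridge, N4 and N8, links the same two carbons and stays. With C2, C6, C5 and the carbon that bears the methoxy group, it makes up the six-membered ring of the product. The five-membered ring with its two oxygens remains on C6.

The step drawn here, read from left to right, is a retro-Diels-Alder loss of dinitrogen from the bicyclic adduct of an azine and an alkyne.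

Where do the structures of this step come from? The saddle point and the minima on both sides were optimised at B3LYP-D3(BJ)/def2-SVP, and every other level here is a single point on those geometries. Two questions are open. How high is the barrier at each level, and how far does the number differ from one level to the next? What follows is electronic energy at B3LYP-D3(BJ)/def2-SVP in the gas phase, with each barrier counted from the reactant at its lowest located minimum, wherever nothing else is named.

So how high is the barrier? On the optimised structures, the calculation finds a 1.1 kcal/mol barrier at B3LYP-D3(BJ)/def2-SVP in the gas phase, in electronic energy, above the reactant at its lowest located minimum. The first single point gives a 0.6 kcal/mol barrier at B3LYP-D3(BJ)/def2-TZVP//B3LYP-D3(BJ)/def2-SVP in the gas phase, in electronic energy, above the reactant at its lowest located minimum. The remaining single point yields a 2.1 kcal/mol barrier at PBE0-D3(BJ)/def2-TZVP//B3LYP-D3(BJ)/def2-SVP in the gas phase, in electronic energy, above the reactant at its lowest located minimum.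

What is the energy of the whole reaction, from the reactant to the two separate products? The optimised minima have a -61.5 kcal/mol reaction energy at B3LYP-D3(BJ)/def2-SVP in the gas phase, in electronic energy, between the separate, relaxed molecules of the two sides. The first single point comes to a -66.1 kcal/mol reaction energy at B3LYP-D3(BJ)/def2-TZVP//B3LYP-D3(BJ)/def2-SVP in the gas phase, in electronic energy, between the separate, relaxed molecules of the two sides. The second comes to a -56.4 kcal/mol reaction energy at PBE0-D3(BJ)/def2-TZVP//B3LYP-D3(BJ)/def2-SVP in the gas phase, in electronic energy, between the separate, relaxed molecules of the two sides.

How far does each single point stand from the barrier of the optimised structures? Taking them in the same order, set against B3LYP-D3(BJ)/def2-SVP, B3LYP-D3(BJ)/def2-TZVP//B3LYP-D3(BJ)/def2-SVP moves the barrier, counted from the reactant at its lowest located minimum, by 0.5 kcal/mol: the two values count as about the same; both barriers are in electronic energy in the gas phase. For the remaining single point, set against B3LYP-D3(BJ)/def2-SVP, PBE0-D3(BJ)/def2-TZVP//B3LYP-D3(BJ)/def2-SVP moves the barrier, counted from the reactant at its lowest located minimum, by 1.0 kcal/mol: the two values count as about the same; both barriers are in electronic energy in the gas phase.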